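A: Read the left side of `c1cc(C[C:2](=[O:6])[CH2:1][SiH3:5])ccn1>>c1cc(C[C:2]([O:6][SiH3:5])=[CH2:1])ccn1`. C2 is a carbonyl carbon bearing O6. C1 is a methylene bonded to C2, and it carries the silyl group through Si5. The remaining substituent on C2 is a methylene leading to a pyridine ring, joined at the ring carbon opposite the nitrogen.

B: And on the right?

A: Si5 sits on O6, and C1 is a terminal methylene double-bonded to C2. As drawn, from left to right, this step is a 1,3-shift of a silyl group from carbon to oxygen.

B: Which bonds change?

A: Si5-O6 forms and Si5-C1 breaks. C1-C2 rises to a double bond, and C2-O6 drops to a single bond.

B: What would one expect from the structures alone?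

A: The forecaster reasoned that the new silicon-oxygen bond should be much stronger than the lost silicon-carbon bond. It reasoned that trading a carbon-oxygen double bond for a carbon-carbon double bond should cost energy in return. The forecaster thought the ring nitrogen too remote to alter the balance.

B: And the climb?

A: The forecaster argued that silicon must bridge C1 and O6 at once. It judged that the carbonyl oxygen would be only a weak nucleophile toward neutral silicon. The hydrogens on silicon should offer no special help to the hypervalent centre.

B: So how high is it?

A: For the numbers that come, unless something else is named, an energy here is an electronic energy at ωB97M-V/def2-TZVP on geometries from B3LYP-D3(BJ)/def2-SVP in the gas phase, and a barrier is counted from the reactant at its lowest located minimum. The calculation finds a 29.6 kcal/mol barrier in electronic energy above the reactant at its lowest located minimum at ωB97M-V/def2-TZVP//B3LYP-D3(BJ)/def2-SVP in the gas phase. On the height of the climb, the blind forecast of 35.0 kcal/mol for the barrier in electronic energy above the reactant at its lowest located minimum at ωB97M-V/def2-TZVP//B3LYP-D3(BJ)/def2-SVP in the gas phase lies 5.4 kcal/mol over the calculated value.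

B: And with zero-point energy?

A: That gives a 28.9 kcal/mol barrier in electronic energy with zero-point energy above the reactant at its lowest located minimum at ωB97M-V/def2-TZVP//B3LYP-D3(BJ)/def2-SVP in the gas phase.

B: Enthalpy?

A: Here we have a 28.5 kcal/mol barrier in enthalpy above the reactant at its lowest located minimum at ωB97M-V/def2-TZVP//B3LYP-D3(BJ)/def2-SVP in the gas phase.

B: Now free energy, with harmonic modes.

A: It comes out as a 29.2 kcal/mol barrier in free energy (harmonic, 1 atm) above the reactant at its lowest located minimum at ωB97M-V/def2-TZVP//B3LYP-D3(BJ)/def2-SVP in the gas phase.

B: With the low modes treated after Grimme?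

A: That yields a 29.2 kcal/mol barrier in free energy (low modes after Grimme, 1 atm) above the reactant at its lowest located minimum at ωB97M-V/def2-TZVP//B3LYP-D3(BJ)/def2-SVP in the gas phase.

B: What is the standard state for a dissolved species?

A: It is the reference concentration at which the free energy of every species is quoted. On that footing the saddle point stands at a 29.2 kcal/mol barrier in free energy (harmonic, 1 M) above the reactant at its lowest located minimum at ωB97M-V/def2-TZVP//B3LYP-D3(BJ)/def2-SVP in the gas phase. The low-mode counterpart is a 29.2 kcal/mol barrier in free energy (low modes after Grimme, 1 M) above the reactant at its lowest located minimum at ωB97M-V/def2-TZVP//B3LYP-D3(BJ)/def2-SVP in the gas phase.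

B: Where does the step lead?

A: The path ends with a reaction energy of -7.1 kcal/mol in electronic energy between the minima at the two ends of the path at ωB97M-V/def2-TZVP//B3LYP-D3(BJ)/def2-SVP in the gas phase. Beside it stands a reaction energy of -4.8 kcal/mol in electronic energy between the minima at the two ends of the path at B3LYP-D3(BJ)/def2-SVP in the gas phase. Next comes a reaction energy of -7.1 kcal/mol in electronic energy between the separate, relaxed molecules of the two sides at ωB97M-V/def2-TZVP//B3LYP-D3(BJ)/def2-SVP in the gas phase. The blind forecast of -15.0 kcal/mol for the reaction energy in electronic energy between the separate, relaxed molecules of the two sides at ωB97M-V/def2-TZVP//B3LYP-D3(BJ)/def2-SVP in the gas phase lies 7.9 kcal/mol under the calculated value.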